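Okay, structures first. The reaction as drawn: `FC(F)(F)[C:5]#[N+:7][O-:2].c1coc([C:1]2=[CH:3]CCC2)n1>>FC(F)(F)[C:5]1=[N:7][O:2][C@:1]2(c3ncco3)CCC[C@H:3]12`. I take the left side one molecule at a time. The trifluoromethyl group sits on C5. C5 is triple-bonded to N7, and N7 carries O2. N7 bears a formal positive charge, O2 a formal negative charge. Now the other molecule. C1 and C3 share the double bond. C1 carries a ring that holds one oxygen and one nitrogen, attached through the carbon between those two atoms. C1 also carries a methylene group. C3 carries one hydrogen and a methylene group. The alkene lies in a ring of five carbons.

Next, the right side, held against the left. C5-C3 forms. O2-C1 forms. So two bonds form, and C5, N7, O2, C1 and C3 end up in a new ring of five atoms. C3-C1 drops to a single bond. C5-N7 is drawn triple on the left and double on the right. The trifluoromethyl group stays on C5, and C1 keeps its ring with the oxygen and the nitrogen.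

The step drawn here, read from left to right, is a 1,3-dipolar cycloaddition of a nitrile oxide to an alkene.

I have open questions about C5-C3 and O2-C1, and I take them along the path. I fix the footing for the numbers now. Unless the sentence names something else, read every energy as electronic energy at B3LYP-D3(BJ)/def2-SVP in the gas phase and every barrier as measured from the complex of the two partners. Bond orders are Wiberg bond orders in the IAO basis.

Where does the transition state lie? The transition state lies at 21% of the stretch of the path in which the bonds change. At that spot I look at C5-C3 and O2-C1. 21% of the way along the stretch of the path in which the bonds change, the electronic energy at B3LYP-D3(BJ)/def2-SVP in the gas phase lies 10.5 kcal/mol above the complex of the two partners; C5-C3 measures 2.19 Å (bond order 0.28), O2-C1 measures 2.67 Å (0.12).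

How high is the transition state? The calculation gives a 10.5 kcal/mol barrier in electronic energy above the complex of the two partners at B3LYP-D3(BJ)/def2-SVP in the gas phase. Right beside it stands a 14.1 kcal/mol barrier in electronic energy above the complex of the two partners at ωB97M-V/def2-TZVP//B3LYP-D3(BJ)/def2-SVP in the gas phase.

How far have the two forming bonds come at the transition state? The two forming bonds have made 21% of their change in bond order at the transition state, on average: by that measure (under 40% early, over 60% late) it is early; where it lies on the way, in per cent of the stretch, is another measure.

Along the path the bonds change in one stage. Do C5-C3 and O2-C1 change together or one after the other? Along the path O2-C1 lags behind C5-C3. I pin each of the two onto the stretch. C5-C3 is half changed at 32% of the stretch of the path in which the bonds change. O2-C1 is half changed at 65% of that stretch.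

I turn to C5-C3 and O2-C1 once more. 100% of the way along the stretch of the path in which the bonds change, the electronic energy at B3LYP-D3(BJ)/def2-SVP in the gas phase lies 36.0 kcal/mol below the complex of the two partners; C5-C3 measures 1.52 Å (bond order 0.98), O2-C1 measures 1.61 Å (0.80). The point at 100% of that stretch is not the path's end: its energy stands 4.6 kcal/mol above the minimum at the product end of the path. The step has a reaction energy that comes to -40.6 kcal/mol in electronic energy between the minima at the two ends of the path at B3LYP-D3(BJ)/def2-SVP in the gas phase. This step's reaction energy is better taken from ωB97M-V/def2-TZVP, which on the same geometries gives -51.6 kcal/mol.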